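Look at the reactant `N/[C:8](=[N:1]/[CH:3](O)[CH3:9])[CH2:7]O` and start with what sits around the reacting atoms. C3 carries a hydroxyl group, the methyl carbon C9 and the nitrogen N1. N1 is doubly bonded to C8, and C8 bears an amino group and the carbon C7. C7 carries its own hydroxyl group and the hydrogen H7. Count along the chain: H7, C7, C8, N1, C3, C9. Those six atoms make up the ring of the transition state.

What has to happen to reach `N[C:8](=[CH:7]\O)/[N:1]=[CH:3]/O` and methane, `[CH4:9]`? C9-H7 forms. C7-H7 breaks, and C3-C9 breaks. In between, C7-C8 rises to a double bond, C8-N1 drops to a single bond, and C3-N1 rises to a double bond.

What would you expect from the drawing alone? A forecaster who saw only the structures reasoned as follows. The forecaster argued that the methyl carbon has nothing on it to help it take up a hydrogen. It reasoned that C7 is an ordinary saturated carbon with only some push from its hydroxyl group and from the neighbouring amidine carbon. A hydrogen handed from carbon to carbon while an unactivated carbon-carbon bond is cut should therefore be among the costliest processes of its kind. The forecaster thought that C9 could not accept H7 until C3-C9 had stretched, so C3-C9 was expected to change before C9-H7. The hydrogen would then move once the methyl fragment was almost detached. The forecaster concluded that the path would run in two stages over one saddle, and it expected that saddle to be late.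

Now follow the path. Two conventions before any number: the level is B3LYP-D3(BJ)/def2-SVP in the gas phase and the energies are given in electronic energy, unless something else is named; a barrier is counted from the minimum at the reactant end of the path. Also, the bond orders are of Wiberg's kind, in the IAO basis and the charges are IAO charges.

Where do the methyl carbon and the hydrogen stand in the opening part of the stretch? Watch the three bonds around C9 and H7: 25% into the stretch of the path in which the bonds change, the electronic energy at B3LYP-D3(BJ)/def2-SVP in the gas phase stands at 42.4 kcal/mol above the minimum at the reactant end of the path; C9-H7 is 1.92 Å long (bond order 0.04), C7-H7 is 1.09 Å long (0.88), C3-C9 is 2.08 Å long (0.75).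

Where is the top? In the calculation the transition state comes at 64% of the stretch of the path in which the bonds change. The climb to it comes out as a barrier of 61.1 kcal/mol in electronic energy above the minimum at the reactant end of the path at B3LYP-D3(BJ)/def2-SVP in the gas phase. On the same geometries, the second level gives a barrier of 69.8 kcal/mol in electronic energy above the minimum at the reactant end of the path at ωB97M-V/def2-TZVP//B3LYP-D3(BJ)/def2-SVP in the gas phase. On the height: the blind forecast of 62.0 kcal/mol for the barrier in electronic energy above the minimum at the reactant end of the path at B3LYP-D3(BJ)/def2-SVP in the gas phase came out 0.9 kcal/mol too high, which counts as a hit.

How do the bonds compare at the saddle? There, C3-C9 is further along than C9-H7 at the transition state, and at the transition state, C7-H7 is less advanced than C3-C9. Regarding the place of the saddle, the blind forecast that the transition state would be late does not hold: judged by how far the bond changes have come, the transition state is central.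

Now step past the top and ask which carbon has H7 and what remains between C3 and C9: 76% into the stretch of the path in which the bonds change, the electronic energy at B3LYP-D3(BJ)/def2-SVP in the gas phase stands at 50.7 kcal/mol above the minimum at the reactant end of the path; C9-H7 is 1.20 Å long (bond order 0.74), C7-H7 is 1.63 Å long (0.20), C3-C9 is 2.43 Å long (0.11).

Do the bonds go one after the other? As for the sequence, the blind forecast that C3-C9 would change before C9-H7 along the path has the numbers leaning in its favour: they put C3-C9 ahead, though not by enough on every measure for a firm call. That leaves the form of the path as a whole. The forecast that the path would run in two stages does not hold: the path has a single stage.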